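`C[S@@:1](=O)[O:8][CH2:6][C:4](c1ccco1)=[CH2:3]`

Five atoms make up the ring in which the bonds change, S1, O8, C6, C4 and C3, in this step: `C[S@@:1](=O)[O:8][CH2:6][C:4](c1ccco1)=[CH2:3]>>C[S@:1](=O)([CH2:3][C:4](c1ccco1)=[CH2:6])=[O:8]`. As drawn, from left to right, this step is a [2,3] rearrangement of an allyl sulfinate to an allyl sulfone. In the reactant O8 bridges S1 and C6, C6 is bonded to C4, and C4 carries a furan ring and the double bond to the methylene end C3. S1 also holds a methyl group and a second oxygen. What has to happen can be read from the drawing: C3-S1 forms and C6-O8 breaks. C3-C4 drops to a single bond, C4-C6 rises to a double bond, and O8-S1 gains double-bond character.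

A sceptic has to ask what one figure for this step can mean. How high is the saddle point? In which kind of energy? Counted from which zero? Each of these has to be pinned down before the word barrier says anything.

First the convention: what follows is electronic energy at ωB97M-V/def2-TZVP on geometries from B3LYP-D3(BJ)/def2-SVP in the gas phase wherever nothing else is named, with each barrier counted from the reactant at its lowest located minimum. On that convention the calculation gives a 38.9 kcal/mol barrier in electronic energy above the reactant at its lowest located minimum at ωB97M-V/def2-TZVP//B3LYP-D3(BJ)/def2-SVP in the gas phase.

What happens once the vibrations enter? Zero-point energy is the vibrational energy that a molecule keeps even in its lowest state. With this term included, the saddle point carries a 37.6 kcal/mol barrier in electronic energy with zero-point energy above the reactant at its lowest located minimum at ωB97M-V/def2-TZVP//B3LYP-D3(BJ)/def2-SVP in the gas phase. Going from electronic energy to electronic energy with zero-point energy at B3LYP-D3(BJ)/def2-SVP in the gas phase lowers the barrier, counted from the reactant at its lowest located minimum, by 1.3 kcal/mol.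

Enthalpy is the next kind to ask about, and here the step has a 37.4 kcal/mol barrier in enthalpy above the reactant at its lowest located minimum at ωB97M-V/def2-TZVP//B3LYP-D3(BJ)/def2-SVP in the gas phase. Going from electronic energy to enthalpy at B3LYP-D3(BJ)/def2-SVP in the gas phase lowers the barrier, counted from the reactant at its lowest located minimum, by 1.5 kcal/mol.

And free energy? The same saddle point now stands at a 38.0 kcal/mol barrier in free energy (harmonic, 1 atm) above the reactant at its lowest located minimum at ωB97M-V/def2-TZVP//B3LYP-D3(BJ)/def2-SVP in the gas phase. Going from electronic energy to free energy (harmonic, 1 atm) at B3LYP-D3(BJ)/def2-SVP in the gas phase moves the barrier, counted from the reactant at its lowest located minimum, by 0.9 kcal/mol, which counts as about the same.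

How much hangs on the treatment of the low modes? The step then comes out with a 37.9 kcal/mol barrier in free energy (low modes after Grimme, 1 atm) above the reactant at its lowest located minimum at ωB97M-V/def2-TZVP//B3LYP-D3(BJ)/def2-SVP in the gas phase.

What does the standard state do? The step carries a 38.0 kcal/mol barrier in free energy (harmonic, 1 M) above the reactant at its lowest located minimum at ωB97M-V/def2-TZVP//B3LYP-D3(BJ)/def2-SVP in the gas phase. Beside it stands a 37.9 kcal/mol barrier in free energy (low modes after Grimme, 1 M) above the reactant at its lowest located minimum at ωB97M-V/def2-TZVP//B3LYP-D3(BJ)/def2-SVP in the gas phase.

One question remains open: from where is the count begun? The path itself offers a second starting point, and from that one the saddle point carries a 37.4 kcal/mol barrier in electronic energy above the minimum at the reactant end of the path at ωB97M-V/def2-TZVP//B3LYP-D3(BJ)/def2-SVP in the gas phase.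

Where does the step lead? The calculation returns a reaction energy of 5.0 kcal/mol in electronic energy between the minima at the two ends of the path at B3LYP-D3(BJ)/def2-SVP in the gas phase. The step ends with a reaction energy of -10.2 kcal/mol in electronic energy between the minima at the two ends of the path at ωB97M-V/def2-TZVP//B3LYP-D3(BJ)/def2-SVP in the gas phase.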